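`[Rh+2:6]<-1<-2<-3<-4(<-[c]5([c-]1([c]4(C)[c]2(C)[c]35C)C)C)(<-[n:1]1c(c2C(C(N)=C(OC)C(c2cc1)=O)=O)-c1[cH:4]cccc1)[O:3]C(=[O:5])C(C)(C)C`

The organic partner is a pyridine ring fused to a quinone, with amino and methoxy groups on the quinone ring and a phenyl ring on the carbon beside N1, and it is bound to rhodium through N1. `[Rh+2:6]<-1<-2<-3<-4(<-[c]5([c-]1([c]4(C)[c]2(C)[c]35C)C)C)(<-[n:1]1c(c2C(C(N)=C(OC)C(c2cc1)=O)=O)-c1[cH:4]cccc1)[O:3]C(=[O:5])C(C)(C)C>>[Rh+2:6]1<-2<-3<-4<-5(<-[c]6(C)[c]2(C)[c-]3([c]4([c]56C)C)C)(<-[n:1]2ccc3C(C(=C(C(=O)c3c2-c2[c:4]1cccc2)N)OC)=O)<-[O:3]=C(C(C)(C)C)[OH:5]` At the start Rh6 holds pentamethylcyclopentadienyl and pivalate. The pivalate is held through O3, and O5 stands free. The drawing omits it, but at the start C4 is in contact with Rh6. As drawn, Rh6-C4 and H4-O5 form, and C4-H4 breaks. The drawing shows a metalation of an aromatic carbon by rhodium, with the proton passed to a bound carboxylate. The system is a cation with one charge, computed without a counterion. Behind both geometries and energies stands OrbMol v2, which is a neural network potential. Opening the carboxylate chelate comes before this step and is not in the barrier.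

The forecaster, given the drawing, the type of step and a note on the start but no number, took the metal for a cationic, electron-rich centre, its methylated ring a good donor and its positive charge enough to hold C4 before any bond broke. N1 anchored the aryl group, it reasoned, and the pivalate, made fairly basic by its tert-butyl group, left O5 free to swing toward H4 in a concerted cyclic transition state. With C4 already touching Rh6, it judged much of the cost of approach and of opening the carboxylate paid, and it looked for a modest barrier. The main penalty it foresaw was geometric: the aryl ring had to rotate toward the plane of the isoquinoline to close the metallacycle, against the resistance of the peri carbonyl, while the electron-poor quinone weakened N1 as a donor and left the metal more electrophilic, offsetting a little of that cost. For the end it weighed the strong Rh6-C4 bond and the acid kept on the metal through its carbonyl oxygen against the lost C4-H4 bond, the weaker hold of neutral acid and the same planarization cost, and it settled on a nearly thermoneutral, slightly uphill step. At the saddle point it pictured Rh6-C4 almost fully formed, C4-H4 substantially stretched and the proton roughly midway in transfer.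

The geometry comes first. Rh6-C4 passes from 2.57 Å at the start to 2.21 Å at the saddle and to 2.04 Å at the end. The guess of 2.17 Å for Rh6-C4 in the transition state ended up 0.04 Å too short. C4-H4 is 1.09 Å at the start and 1.36 Å at the saddle point. The guess for C4-H4 at the transition state, 1.34 Å, lay 0.02 Å too short. H4-O5 is 1.29 Å at the saddle point and 0.98 Å at the end. At the saddle point the angle C4-H4-O5 comes to 166°. Rh6-O3 is 2.06 Å at the start, 2.10 Å in the transition structure and 2.17 Å at the end. At the transition state Rh6-N1 stands at 2.09 Å; it is 2.10 Å at the start and 2.10 Å at the end. The angle N1-Rh6-C4 is 77° in the transition structure and 78° at the end.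

The energies follow. OrbMol v2 aims to copy ωB97M-V/def2-TZVPD, and a small network taught at that level on like steps corrected its electronic energies. Electronic energies contain no zero-point energy, while a hydrogen moves in this step. Gas-phase electronic energy is meant, counted from the first minimum. The computation yields an activation barrier of 9.6 kcal/mol. One starting conformer underlies the barrier. The guess for the barrier, 10.0 kcal/mol, proved 0.4 kcal/mol too high. The end lies 3.4 kcal/mol below the start. The end faces a return barrier of 13.0 kcal/mol. The guess of 2.0 kcal/mol for the end minus the start was 5.4 kcal/mol too high.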